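What sits on the reacting atoms? In `CC[S:3]([CH2:1][CH3:4])=[N:9]S(=O)(=O)c1cccc(F)c1`, S3 bears two ethyl groups and is drawn with a double bond to N9. One ethyl group carries the labels: its methylene carbon C1 is bonded to S3, and its methyl carbon C4 bears H4 and two further hydrogens. C1 bears two hydrogens of its own. N9 has no hydrogen as drawn; its other substituent is an arylsulfonyl group, a sulfur with two doubly bonded oxygens and a benzene ring whose fluorine stands meta to that sulfur.

What does the step do as drawn? The reaction is written `CC[S:3]([CH2:1][CH3:4])=[N:9]S(=O)(=O)c1cccc(F)c1>>[CH2:4]=[CH2:1].CC[S:3][NH:9]S(=O)(=O)c1cccc(F)c1`.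

The step drawn here, read from left to right, is a syn elimination of a sulfilimine over five centres, the nitrogen taking the beta hydrogen, giving an alkene and a sulfenamide.

Which bonds change, and between which atoms? H4 passes from C4 to N9: H4-C4 breaks and H4-N9 forms. At the neighbouring carbon of the same ethyl group, C1-S3 breaks.

What is new on the right-hand side? One molecule has become two. C4-C1 rises to a double bond in ethene, `[CH2:4]=[CH2:1]`, whose two carbons are each a methylene end. In the sulfenamide `CC[S:3][NH:9]S(=O)(=O)c1cccc(F)c1`, S3 bears the remaining ethyl group and a single bond to N9, and N9 bears the former H4 beside the sulfonyl group.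

Geometries from B3LYP-D3(BJ)/def2-SVP; on them electronic energies in the gas phase, barriers from the reactant at its lowest located minimum.

34.2 kcal/mol at M06-2X/def2-TZVP, 35.2 kcal/mol at ωB97M-V/def2-TZVP: this step's barrier moves by +1.0 kcal/mol between the two.

The median move among 95 steps of its class computed alike is +1.2 kcal/mol; between +0.8 kcal/mol and +1.6 kcal/mol fall eight of ten moves: this step lies inside that span.

Take what M06-2X/def2-TZVP gives for the barrier of a next step computed alike, add the class's median, and the result estimates the ωB97M-V/def2-TZVP barrier within an allowance of 0.4 kcal/mol: for eight of ten or more of the counted steps the allowance was enough.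

Left as it stands, this step's 34.2 kcal/mol at M06-2X/def2-TZVP lies 1.0 kcal/mol from its barrier at ωB97M-V/def2-TZVP; once the median is added the distance is 0.2 kcal/mol (the sum: 35.4 kcal/mol): within the allowance.

The 95 steps counted include this step.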